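`C/[N:1]=[N+:5](\C)[N-:6]C(=O)C(F)(F)F.C[C:9]#[C:3]C(F)F`

The ring in which the bonds change has five atoms at the transition state: N1, N5, N6, C3 and C9. The reaction that assembles them is drawn as `C/[N:1]=[N+:5](\C)[N-:6]C(=O)C(F)(F)F.C[C:9]#[C:3]C(F)F>>C[N:1]1[N:5](C)[N:6](C(=O)C(F)(F)F)[C:3](C(F)F)=[C:9]1C`. Three of the five atoms come from the chain of nitrogens in `C/[N:1]=[N+:5](\C)[N-:6]C(=O)C(F)(F)F`, and the other two are the carbons of the triple bond in `C[C:9]#[C:3]C(F)F`. Within the chain, N1 carries a methyl group and a double bond to N5; N5 carries the second methyl group on nitrogen and the formal positive charge; N6 carries the formal negative charge and the trifluoroacetyl group. The triple bond has different groups at its two ends: C9 bears a methyl group and C3 bears a difluoromethyl group.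

N1 and N6 are the two ends of the chain, and these are the atoms that meet the carbons. The drawn product fixes the orientation: N1 is joined to C9, and N6 is joined to C3. The nitrogen with the methyl group thus lies next to the carbon with the methyl group, and the nitrogen with the trifluoroacetyl group lies next to the carbon with the difluoromethyl group. Two bonds form, N1-C9 and N6-C3. N5-N6 is drawn as a single bond on each side of the arrow. Neither the trifluoroacetyl group nor the difluoromethyl group has a bond among those that change; each stays on its atom from reactant to product. The product `CC1=C(C(F)F)N(C(=O)C(F)(F)F)N(C)N1C` is a neutral five-membered ring of three adjacent nitrogens and two carbons, and the formal charges of the chain are gone from it.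

How high is the barrier to this ring closure? No structure was relaxed in a solvent: each number there rests on single points at the gas-phase geometries and is set against the gas phase; energies are electronic, at B3LYP-D3(BJ)/def2-SVP, the barrier counted from the complex of the two partners; 0.5 kcal/mol or less counts as about the same. The calculation assigns this step a barrier of 16.4 kcal/mol in the gas phase. In acetonitrile the conductor-like model raises the barrier by 0.7 kcal/mol and SMD raises it by 0.7 kcal/mol. In toluene the conductor-like model raises the barrier by 0.4 kcal/mol and SMD raises it by 0.4 kcal/mol: both count as about the same as in the gas phase. Acetonitrile and toluene leave the barrier about where the other does, 0.3 kcal/mol apart, both in the conductor-like model. The charges are IAO charges. The labelled atoms are the three nitrogens N1, N5 and N6 of the chain and the two carbons C3 and C9 of the triple bond; at them N1-C9 and N6-C3 form, N1-N5 drops to a single bond, and C9-C3 drops from a triple bond to a double bond. The labelled atoms bear 0.30 e less charge, whatever its sign, at the transition state than at the reactant end of the path. Take 100 steps computed alike whose labelled atoms bear over 0.10 e less charge, signs aside, at the transition state: acetonitrile in the conductor-like model lowers the barrier in 31 of them, leaves it about the same in 35 and raises it in 34; this step is among the 34 with the higher barrier; in SMD acetonitrile raises this step's barrier.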